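In `COC(=O)C[C:5]#[N+:9][C-:4](C)[CH:3]=[CH2:1]>>COC(=O)C[C:5]1=[N:9][C:4](C)=[CH:3][CH2:1]1`, C5-C1 is the one bond that has to be made, and as drawn no bond breaks. C4-C3 rises to a double bond, C3-C1 drops to a single bond and C5-N9 drops from a triple to a double bond. The reactant carries a formal positive charge on N9 and a formal negative charge on C4; the product carries neither. The product holds a ring of five atoms: C5, N9, C4, C3 and C1. As drawn, from left to right, this step is a 1,5-electrocyclisation of a C-vinyl nitrile ylide.

How high is the barrier to making C5-C1, and what does the step release? The saddle point and the minima on both sides were optimised at B3LYP-D3(BJ)/def2-SVP, and every other level named below is a single point on those geometries. Unless something else is named, an energy here is an electronic energy at B3LYP-D3(BJ)/def2-SVP in the gas phase and a barrier is counted from the reactant at its lowest located minimum. The step has a barrier that comes to 12.6 kcal/mol in electronic energy above the reactant at its lowest located minimum at B3LYP-D3(BJ)/def2-SVP in the gas phase. Between its two ends lies a reaction energy that comes to -43.1 kcal/mol in electronic energy between the reactant and the product, each at its lowest located minimum at B3LYP-D3(BJ)/def2-SVP in the gas phase.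

What does a second functional on the same basis set make of these structures? The next level keeps the basis set and replaces the functional. The step now has a barrier that comes to 11.9 kcal/mol in electronic energy above the reactant at its lowest located minimum at PBE0-D3(BJ)/def2-SVP//B3LYP-D3(BJ)/def2-SVP in the gas phase. Its two ends are separated by a reaction energy that comes to -50.1 kcal/mol in electronic energy between the reactant and the product, each at its lowest located minimum at PBE0-D3(BJ)/def2-SVP//B3LYP-D3(BJ)/def2-SVP in the gas phase. From B3LYP-D3(BJ)/def2-SVP to PBE0-D3(BJ)/def2-SVP//B3LYP-D3(BJ)/def2-SVP the barrier, counted from the reactant at its lowest located minimum, moves by 0.7 kcal/mol: the two values count as about the same; both barriers are in electronic energy in the gas phase.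

What happens when functional and basis set are both replaced? The next level does exactly that. The calculation now arrives at a barrier that comes to 13.1 kcal/mol in electronic energy above the reactant at its lowest located minimum at M06-2X/6-311+G(d,p)//B3LYP-D3(BJ)/def2-SVP in the gas phase. The two ends of the step stand apart by a reaction energy that comes to -48.9 kcal/mol in electronic energy between the reactant and the product, each at its lowest located minimum at M06-2X/6-311+G(d,p)//B3LYP-D3(BJ)/def2-SVP in the gas phase. From B3LYP-D3(BJ)/def2-SVP to M06-2X/6-311+G(d,p)//B3LYP-D3(BJ)/def2-SVP the barrier, counted from the reactant at its lowest located minimum, moves by 0.5 kcal/mol: the two values count as about the same; both barriers are in electronic energy in the gas phase.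

One level remains, with a third basis set and a fourth functional: what does it give for this saddle point? The step here has a barrier that comes to 10.2 kcal/mol in electronic energy above the reactant at its lowest located minimum at ωB97M-V/def2-TZVP//B3LYP-D3(BJ)/def2-SVP in the gas phase. For the two ends there is a reaction energy that comes to -51.7 kcal/mol in electronic energy between the reactant and the product, each at its lowest located minimum at ωB97M-V/def2-TZVP//B3LYP-D3(BJ)/def2-SVP in the gas phase. From B3LYP-D3(BJ)/def2-SVP to ωB97M-V/def2-TZVP//B3LYP-D3(BJ)/def2-SVP the barrier, counted from the reactant at its lowest located minimum, falls by 2.4 kcal/mol; both barriers are in electronic energy in the gas phase.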